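Bonds to track in `C[S:5][O:8][CH2:9][C:3]#[C:1]CC#N>>C[S@@:5](=[O:8])[C:1](CC#N)=[C:3]=[CH2:9]`: C1-S5 has to be made, C9-O8 has to be broken. As drawn, from left to right, this step is a [2,3]-sigmatropic rearrangement of a propargylic sulfenate to an allenyl sulfoxide. Reactant and product hold the same atoms, so nothing leaves and nothing comes in.

Reading the reactant from the left: a methyl group on S5, S5 singly bonded to O8, O8 singly bonded to the methylene carbon C9, C9 attached to the alkyne carbon C3, and C3 triply bonded to C1. C1 is the other alkyne end and carries a cyanomethyl group, a methylene with a cyano group on it. Sulfur reaches the carbon chain through O8 alone. C3 has no hydrogen and no substituent of its own. Note for myself: C1 is two bonds away from C9, the carbon that loses O8.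

Three other bonds change order as drawn. C3-C9 rises to a double bond. O8-S5 rises to a double bond. C1-C3 drops from a triple to a double bond. At the saddle point the reacting atoms C1, C3, C9, O8 and S5 form a ring of five atoms.

In the product, `[CH2:9]=[C:3]=[C:1](CC#N)[S@@:5](C)=[O:8]`, C1 bears S5 and the cyanomethyl group, C3 is the middle carbon of the allene, and C9 is its terminal methylene with both hydrogens. S5 bears the methyl group, O8 and C1, and is drawn with a defined configuration.

Counted from the reactant at its lowest located minimum: electronic energies, gas phase, geometries from B3LYP-D3(BJ)/def2-SVP throughout. At M06-2X/def2-TZVP this step's barrier is 20.9 kcal/mol, at ωB97M-V/def2-TZVP 18.5 kcal/mol: a move by -2.4 kcal/mol. That move has a median of -1.8 kcal/mol in its class (65 steps computed alike) and runs from -2.5 kcal/mol to -1.5 kcal/mol in eight of ten: this step lies inside that span. A next step of this class computed alike: its barrier at M06-2X/def2-TZVP plus the class's median, give or take 0.7 kcal/mol, is what to expect at ωB97M-V/def2-TZVP: it held in eight of ten or more of these steps. This step's own sum, 19.1 kcal/mol, misses its barrier at ωB97M-V/def2-TZVP by 0.6 kcal/mol: within the allowance; with nothing added the two barriers lie 2.4 kcal/mol apart; this step is one of the 65 steps counted.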